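Which bonds have to be made and broken in `CC[C:7](=[C:6]=[O:2])[C:5](C)=[O:4].CO[C:8]#[CH:1]>>CC[c:7]1[c:6](=[O:2])[cH:1][c:8](OC)[o:4][c:5]1C`, and what does each of the two molecules bring to them?

Two bonds have to be made, O4-C8 and C6-C1, and the remaining changes are changes of order in bonds that stay in place. The step drawn here, read from left to right, is a [4+2] cycloaddition of an alpha-oxoketene with an alkyne to a 4H-pyran-4-one.

Take the left-hand molecule, `CC[C:7](=[C:6]=[O:2])[C:5](C)=[O:4]`. Its reacting atoms form a chain that runs O4, C5, C7, C6. C5 is a ketone carbon: it bears a methyl group and is doubly bound to O4. C7 bears an ethyl group, is singly bound to C5 and doubly bound to C6. C6 is the ketene carbon between C7 and O2, doubly bound to each of them.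

The partner, `[CH:1]#[C:8]OC`, is a terminal alkyne with a triple bond between C8 and C1. C8 bears the methoxy group through that group's oxygen, and C1 bears a hydrogen atom.

Now the two molecules are joined at both ends of the chain. O4, the ketone oxygen, bonds to C8, the alkyne carbon with the methoxy group. C6, at the other end, bonds to C1, the alkyne carbon with the hydrogen. Inside the chain the drawn double bonds change places: O4-C5 drops to a single bond, C5-C7 rises to a double bond, and C7-C6 drops to a single bond. In the former alkyne, C8-C1 drops to a double bond. C6 is doubly bound to O2 in both drawings. The methyl, ethyl and methoxy groups take no part in the bond changes as drawn, and no atom is lost: the product has every atom of the two molecules.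

That product, `CC[c:7]1[c:5](C)[o:4][c:8](OC)[cH:1][c:6]1=[O:2]`, has a new six-membered ring of O4, C5, C7, C6, C1 and C8, with O4 as the ring oxygen: C6 is now a ring carbonyl carbon bearing O2, C8 bears the methoxy group, C1 bears the hydrogen, and C7 and C5 bear the ethyl and methyl groups.

Both barriers count from the separated molecules, at B3LYP-D3(BJ)/def2-SVP, with geometries and harmonic frequencies of that level, as ideal gases at 298.15 K and 1 atm each; in this class two molecules meet at the saddle point. Added here are the changes in zero-point energy and thermal enthalpy and the entropy term, which is minus the temperature times the change in entropy. This reaction's barrier: 7.2 kcal/mol in electronic energy, 20.9 kcal/mol in free energy; the correction is +13.7 kcal/mol. The entropy term alone comes to +13.3 kcal/mol: at the saddle point two molecules move as one unit, and free motion has turned into vibration. In the 239 reactions counted for this class the median correction is +12.7 kcal/mol, four in five from +11.4 kcal/mol to +13.9 kcal/mol; here it lies inside that range. Adding 12.7 kcal/mol to the electronic barrier of each of these reactions gave the one in free energy to within 1.3 kcal/mol in at least four cases in five: the margin to keep. 7.2 kcal/mol plus 12.7 kcal/mol makes 19.9 kcal/mol; computed: 20.9 kcal/mol; the gap, 1.0 kcal/mol, lies inside the margin.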